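Drawn with its labels, the reaction is `N#C/[CH:4]=[CH:3]\[CH2:6][N:5]=[N+:1]=[N-:8]>>N#C[C@H:4]([CH:3]=[CH2:6])[N:8]=[N+:1]=[N-:5]`. In the reactant, the cyano group and one hydrogen sit on C4, one end of the C3-C4 double bond. Next to C3 stands the methylene carbon C6, which carries the azide group through N5; the far end of that group is N8.

As drawn, from left to right, this step is a [3,3]-sigmatropic shift of an allylic azide (Winstein rearrangement).

Which bonds change between the labelled atoms? N5-C6 breaks and N8-C4 forms. C6-C3 rises to a double bond, and C3-C4 drops to a single bond.

What is new in the product? C4 is now a saturated stereocentre bearing the azide group through N8 and a vinyl group through C3. C6 is the methylene end of that vinyl group, and N5 is the terminal nitrogen of the azide group.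

Measured from the reactant at its lowest located minimum, the two barriers share one level, B3LYP-D3(BJ)/def2-SVP in the gas phase, which also gave geometries and harmonic frequencies; in this class one molecule passes through the saddle point.

Vibrations keep half a quantum each even at absolute zero: the zero-point energy; its change on the way to the saddle point goes into the barrier.

With zero-point energy the barrier of this step reads 28.0 kcal/mol, in electronic energy 29.4 kcal/mol: they differ by the correction, -1.4 kcal/mol.

71 steps counted for the class: a median correction of -1.4 kcal/mol, four in five between -1.6 kcal/mol and -1.1 kcal/mol; this step's correction lies inside that range.

Taking 1.4 kcal/mol off the electronic barrier of each of these steps gave the one with zero-point energy to within 0.3 kcal/mol in at least four cases in five: the margin to keep.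

For this step the median correction gives 28.0 kcal/mol, the computed barrier 28.0 kcal/mol: a gap of 0.0 kcal/mol, inside the margin.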